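The groups on and next to the reacting atoms can be read off the drawn reaction `O=C1CC[N+:9](=[CH2:8])[N-:6]1.C[C:7]#[C:4]c1ccc(Cl)cc1>>C[C:7]1=[C:4](c2ccc(Cl)cc2)[N:6]2C(=O)CC[N:9]2[CH2:8]1`. The step drawn here, read from left to right, is a 1,3-dipolar cycloaddition of an azomethine imine to an alkyne. In the azomethine imine, N9 and N6 are neighbours in a five-membered ring, which two methylene carbons and a carbonyl carbon complete. N9 carries the formal positive charge and a double bond to C8, a methylene carbon outside the ring. N6 carries the formal negative charge and stands directly on the carbonyl carbon. The alkyne is unsymmetrically substituted: C7 bears a methyl group, and C4 bears a para-chlorophenyl group. Two bonds form between the molecules: C8-C7 joins the methylene end of the azomethine imine to the methyl-bearing alkyne carbon, and N6-C4 joins the anionic nitrogen to the aryl-bearing alkyne carbon. C8-N9 drops to a single bond, and the product shows no formal charge on N9 or N6. C7-C4, a triple bond in the alkyne, is a double bond in the product. The new five-membered ring consists of C7, C4, N6, N9 and C8, and it shares the bond between N6 and N9 with the ring of the azomethine imine. In the product, N6 is bonded to N9, C4 and the carbonyl carbon, while N9 is bonded to N6, C8 and a ring methylene carbon. Nothing was optimised in a solvent model: the gas-phase geometries are kept, and the energy in such a model is computed on them as they are; the level is B3LYP-D3(BJ)/def2-SVP throughout, and the kind of energy is electronic; the zero of every barrier is the separated molecules. In the gas phase this step's barrier is 5.9 kcal/mol; in a conductor-like polarizable continuum model of toluene it is 8.3 kcal/mol; that makes a shift of +2.4 kcal/mol. Among the steps counted for the class, 187 in all, the shift of the barrier has +1.7 kcal/mol as its median and +1.0 kcal/mol to +3.0 kcal/mol as the span of eight in ten; this step, itself counted, lies within that span. Where a further step of this class comes in, to get the barrier in the conductor-like model of toluene, add 1.7 kcal/mol to the one in the gas phase; the margin that goes with the estimate is 1.3 kcal/mol (so far does the span reach from its median); the margin speaks of the shift alone and leaves open whether the continuum model is right; more than half of the median shift is margin here (1.3 kcal/mol of 1.7 kcal/mol): the direction carries to a further step, the size much less so. Worked through for this step, 5.9 kcal/mol plus 1.7 kcal/mol equals 7.6 kcal/mol, while the conductor-like model of toluene gives 8.3 kcal/mol, so that 0.7 kcal/mol lies between the two, inside the margin; without the 1.7 kcal/mol of the rule the gap is 2.4 kcal/mol.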